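`C1CC1[CH2:4][OH:7].C[C:8](C(F)(F)F)=[O:6]>>C1CC1[CH:4]=[O:7].C[C@H:8](C(F)(F)F)[OH:6]`

`COC[CH2:4][OH:7].C[C:8](C(F)(F)F)=[O:6]>>COC[CH:4]=[O:7].C[C@H:8](C(F)(F)F)[OH:6]`

The two reactions drawn here belong to one class: read from left to right, each is an uncatalysed transfer of two hydrogens from an alcohol to a carbonyl group.

One change between the two structures, and it's the group on C4. In the cyclopropyl member, C4 carries the cyclopropyl ring, and the alcohol is cyclopropylmethanol. In the methoxymethyl member, C4 carries a methylene carbon joined to an ether oxygen, which in turn bears a methyl group, and the alcohol is methoxyethanol. Note the position: in both members the varied group stands directly on C4, a reacting atom, which also holds O7, H4 and one further hydrogen.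

The partner is identical in both members: trifluoroacetone, a ketone whose carbonyl carbon C8 bears a methyl group and a trifluoromethyl group and is double-bonded to O6.

Bond changes are the same for both members. The bonds H4-C8 and H7-O6 form; H4-C4 and O7-H7 break. C4-O7 rises to a double bond, and C8-O6 drops to a single bond.

Products: an aldehyde with C4 as its carbonyl carbon, cyclopropanecarbaldehyde for the cyclopropyl member and methoxyacetaldehyde for the methoxymethyl member. Each member also gives a secondary alcohol, its stereocentre C8 bearing the former H4, the hydroxyl oxygen O6 with the former H7, a methyl group and a trifluoromethyl group.

The energies at both levels rest on the geometries optimised at B3LYP-D3(BJ)/def2-SVP; the zero of both barriers is the separated molecules; no lower barrier is named where the two lie within 1.0 kcal/mol; every barrier below is an electronic energy in the gas phase.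

At B3LYP/def2-SVP the barrier is 21.3 kcal/mol for the cyclopropyl member and 25.8 kcal/mol for the methoxymethyl member, a gap of 4.5 kcal/mol with the cyclopropyl member as the lower.

At B3LYP-D3(BJ)/def2-SVP one finds a barrier of 15.7 kcal/mol for the cyclopropyl member and of 20.2 kcal/mol for the methoxymethyl member, a gap of 4.5 kcal/mol with the cyclopropyl member as the lower.

With the change of level the cyclopropyl member's barrier moves by -5.6 kcal/mol and the methoxymethyl member's by -5.6 kcal/mol; the gap, the methoxymethyl member's barrier less the cyclopropyl member's, stays at +4.5 kcal/mol: no move, to the tenth.

Over 250 counted pairs, made of 226 reactions of this class, the same change of level moves a barrier by 5.2 kcal/mol in the median and a pair's gap by 0.6 kcal/mol, sizes without sign; eight of ten gaps move by 1.2 kcal/mol or less; of the 144 pairs whose gap is called at B3LYP/def2-SVP, the order is kept at B3LYP-D3(BJ)/def2-SVP by 111, turned round by none and too close to call for 33; the count holds this pair too.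

Should a further pair of this class come up, the gap at B3LYP/def2-SVP stands for the gap at B3LYP-D3(BJ)/def2-SVP, give or take 1.2 kcal/mol in eight cases of ten; a single barrier is another matter: its median move, 5.2 kcal/mol, is at least twice the gap's, 0.6 kcal/mol; these numbers are on the change of level alone, not on how true either level is.

This pair's own move of the gap, 0.0 kcal/mol, lies within the 1.2 kcal/mol of eight in ten; the pair's order holds: the cyclopropyl member has the lower barrier at B3LYP/def2-SVP and at B3LYP-D3(BJ)/def2-SVP.

How often such an estimate holds was counted on some computed cases of the class; for further cases it may hold less often.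

Outside that comparison, on the same geometries, the more reliable ωB97M-V/def2-TZVP gives barriers of 25.5 kcal/mol for the cyclopropyl member and 30.1 kcal/mol for the methoxymethyl member.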